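One bond to hydrogen has to be made and one has to be broken in `C[C:3]([CH3:10])=[CH:4][C-:2](C)[N+:5]#[C:1]c1cccnc1>>C[C:3](=[CH2:10])/[CH:4]=[C:2](C)\[N:5]=[CH:1]\c1cccnc1`: H10-C1 forms and H10-C10 breaks. The step drawn here, read from left to right, is a [1,6] shift of hydrogen from a methyl group, cis to the dipole on the far carbon of the vinyl group, to the nitrile carbon of a C-vinyl nitrile ylide, giving a 2-azatriene. On the left, C10 is a methyl carbon on C3, and C3 carries a second methyl group as well. C3 is drawn with a double bond to C4, a carbon with a single hydrogen. C4 is joined to C2, which bears a methyl group and the formal negative charge. C2 is joined to N5, which bears the formal positive charge and is drawn with a triple bond to C1. C1 has no hydrogen on the left, and its one other partner is a pyridine ring. The molecule on the right has no formal charges. C10 is a methylene end with two hydrogens there, and C10-C3 rises to a double bond. C3-C4 drops to a single bond, and C4-C2 rises to a double bond. N5 is drawn with a double bond to C1. C1 carries the former H10 beside the pyridine ring. Along the chain from C10 to C1, three double bonds alternate with two single bonds. The comparison is of electronic energies in the gas phase; each reaction energy is taken between the reactant and the product, each at its lowest located minimum; both levels are run on one set of geometries, from B3LYP-D3(BJ)/def2-SVP. At B3LYP-D3(BJ)/def2-SVP this step's reaction energy is -25.2 kcal/mol; at ωB97M-V/def2-TZVP it is -27.0 kcal/mol: the reaction energy shifts by -1.8 kcal/mol. For this class (166 counted steps), the median shift is -4.0 kcal/mol and eight of ten fall between -5.5 kcal/mol and -2.6 kcal/mol; this step is not among those counted; it lies over that span. Given a further step of the class, take 4.0 kcal/mol off its reaction energy at B3LYP-D3(BJ)/def2-SVP to estimate the one at ωB97M-V/def2-TZVP, give or take 1.5 kcal/mol (how far that span reaches from its median); that margin is on the change of level alone. On this step: -25.2 kcal/mol less 4.0 kcal/mol gives -29.2 kcal/mol; the calculation at ωB97M-V/def2-TZVP has -27.0 kcal/mol; the difference, 2.2 kcal/mol, is outside the margin; taken over unchanged, the value at B3LYP-D3(BJ)/def2-SVP would lie 1.8 kcal/mol from the one at ωB97M-V/def2-TZVP: closer than the rule's estimate.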